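The bonds to be made and broken are read from the labelled atoms of `COC(OC)c1cc[c:5](-[c:9]2[n:2][o:7][c:8](=O)[o:1]2)cc1>>COC(OC)c1cc[c:5]([N:2]=[C:9]=[O:1])cc1.O=[C:8]=[O:7]`: C5-N2 forms, and C5-C9, N2-O7 and C8-O1 break. C9-O1 rises to a double bond, and O7-C8 rises to a double bond. The step drawn here, read from left to right, is a loss of carbon dioxide from a dioxazolone to an isocyanate (the Lossen type).

What does the reactant carry on its benzene ring? The molecule `COC(OC)c1cc[c:5](-[c:9]2[n:2][o:7][c:8](=O)[o:1]2)cc1` has two substituents on that six-membered ring, on carbons directly opposite each other. C5 bears the heterocycle through C5-C9. The carbon across the ring from C5 bears a dimethoxymethyl group: one carbon with one hydrogen and two methoxy groups. None of the bonds in that group stands among those that change.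

What makes up the heterocycle? Going round the five-membered ring, the atoms are C9, N2, O7, C8 and O1, and then C9 again: two carbons, one nitrogen and two oxygens. N2 and O7 are neighbours, so the ring contains a nitrogen-oxygen bond, N2-O7. C8 stands between the two ring oxygens and carries a carbonyl oxygen outside the ring. C9 stands between N2 and O1 and carries the aryl group.

What is new in the products? The five-membered ring is gone, and two molecules stand in its place. In `COC(OC)c1cc[c:5]([N:2]=[C:9]=[O:1])cc1`, C5 bears N2 in place of C9, and C9 now bears N2 and O1 through two double bonds. In `O=[C:8]=[O:7]`, C8 bears O7 and the former carbonyl oxygen, each through a double bond.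

Gas phase, electronic energies, barriers from the reactant at its lowest located minimum; the geometries come from B3LYP-D3(BJ)/def2-SVP. The barrier of this step: 42.1 kcal/mol at B3LYP-D3(BJ)/def2-SVP; 44.9 kcal/mol at ωB97M-V/def2-TZVP; the move, +2.8 kcal/mol. Its class, 132 steps computed alike, has a median of +3.4 kcal/mol for that change, with eight of ten from +2.7 kcal/mol to +4.7 kcal/mol: this step lies inside that span. What to allow for on a next step of this class computed alike: 1.3 kcal/mol around the barrier at B3LYP-D3(BJ)/def2-SVP with the class's median added, as in eight of ten or more of these steps. For this step the sum is 45.5 kcal/mol and the barrier at ωB97M-V/def2-TZVP 44.9 kcal/mol: 0.6 kcal/mol apart, within the allowance.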